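I start with what is drawn. One molecule is `C/[N+:9]([CH2-:5])=[CH:8]/[C:6](C)=[O:2]`. C5 is a plain methylene end, bonded to N9 and carrying only hydrogens. N9 carries a methyl group and a double bond to C8. C8 carries one hydrogen and the acetyl group, whose carbonyl carbon is C6 and whose oxygen is O2. The other molecule is `C[C:3]#[C:7]CO`. C3 carries a methyl group. C7 carries a hydroxymethyl group. C3 and C7 are joined by a triple bond. The atoms to watch are C5, C8, C3 and C7.

C5 and C8 must each bond to one alkyne carbon. That allows two pairings, and I write out both. Path 1 is `C/[N+:9]([CH2-:5])=[CH:8]/[C:6](C)=[O:2].C[C:3]#[C:7]CO>>C[N:9]1[CH2:5][C:7](CO)=[C:3](C)[C@H:8]1[C:6](C)=[O:2]`. There C8-C3 forms and C5-C7 forms. Path 2 is `C/[N+:9]([CH2-:5])=[CH:8]/[C:6](C)=O.C[C:3]#[C:7]CO>>C[N:9]1[CH2:5][C:3](C)=[C:7](CO)[C@H:8]1[C:6](C)=O`. There C8-C7 forms and C5-C3 forms. Two bonds form on each path. C3-C7 ends as a double bond on both, and C8-N9 drops to a single bond. Each product holds a five-membered ring with one nitrogen. The products differ in one placement. Path 1 puts the methyl-bearing C3 beside C8 and the hydroxymethyl-bearing C7 beside C5. Path 2 does the reverse.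

I turn to the forecaster. The forecaster reasoned that orbital polarisation would give little to choose between the two alkyne carbons. The forecaster thought that the choice would fall to contacts within the transition state. On path 2 the hydroxymethyl group would stand next to the carbon with the acetyl group. The forecaster pictured the hydroxyl reaching the acetyl oxygen as the two molecules came together. It argued that this contact would be worth a good deal with nothing else around the hydroxyl. On path 1 the hydroxymethyl group would sit across the ring from the acetyl group, and the forecaster reasoned that no such contact would form there. The forecaster judged that the small pulls toward path 1 would count for little. The forecaster expected that path 2 would have the lower barrier.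

Energies enter now: here the level is ωB97M-V/def2-TZVP//B3LYP-D3(BJ)/def2-SVP in the gas phase, energies are told in electronic energy and a barrier is measured from the separated molecules, save where something else is named. The blind forecast that path 2 would have the lower barrier does not hold: the barrier in electronic energy above the separated molecules at ωB97M-V/def2-TZVP//B3LYP-D3(BJ)/def2-SVP in the gas phase on path 1, 6.7 kcal/mol, and that on path 2, 6.9 kcal/mol, are about the same.

Next I take the gap between the two paths. The barrier in electronic energy above the separated molecules at ωB97M-V/def2-TZVP//B3LYP-D3(BJ)/def2-SVP in the gas phase of path 2 and that of path 1 lie 0.2 kcal/mol apart, which counts as about the same. Path 1 and path 2 lie too close to name a winner.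

I move on to the two saddle points. Both transition states are s-cis, with the oxygen of the carbonyl group on the same side of its bond to C8 as the double bond to N9. I begin with the two forming bonds of path 1. In the calculation, C8-C3 at the transition state of path 1, 2.57 Å, is longer than C5-C7, 2.23 Å. Now I take the pair on path 2, where C8 meets the other alkyne carbon. The optimised structure gives this comparison: C5-C3 at the transition state of path 2, 2.24 Å, is shorter than C8-C7, 2.54 Å.

I need a scale for bond change: bond orders are Wiberg bond orders in the IAO basis, at B3LYP-D3(BJ)/def2-SVP. How far along are the two saddle points? The transition state is early in both paths. The two paths are about the same in the mean share of their change in bond order that the two forming bonds have made and the synchronicity, all at the transition state.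

Now I look at the products, the two five-membered rings. In the computed energies, the reaction energy in electronic energy between the separate, relaxed molecules of the two sides at ωB97M-V/def2-TZVP//B3LYP-D3(BJ)/def2-SVP in the gas phase on path 2, -74.0 kcal/mol, is lower than that on path 1, -71.3 kcal/mol.

One check remains. I take the barriers again at the level of the geometries. At that point, the barrier in electronic energy above the separated molecules at B3LYP-D3(BJ)/def2-SVP in the gas phase on path 1, 2.2 kcal/mol, is lower than that on path 2, 3.5 kcal/mol.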